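A: Every bond stays in place across this step, and the end is drawn just as the start is. The source of both energies and geometries is OrbMol v2, a neural network potential. The first molecule, case A, is `CCN(CC)c1ccc(C#N)c2c1c[c:10]([CH3:1])[c:5](-[c:9]1[c:4]([O:2][CH3:3])cc(COC)c[c:7]1[O:6]C)[n:8]2`.

B: The second, case B, is `COc1cc[c:16](-[c:19]2c(=O)[c:15](=O)[c:17]2-[c:13]2[c:14]([O:12]C)cc(OC)c[c:18]2OC)[cH:11]c1`.

A: Each shows a rotation about the bond linking two rings, through the flat form.

B: Alike in the pair is one end of the moving bond: a benzene ring whose carbon opposite the axis carries an ether group, methoxymethyl in case A and methoxy in case B.

A: The other end differs. In case A it is the pyridine ring of a quinoline, and the fused benzene ring of that quinoline holds a diethylamino group and a cyano group. In case B it is a cyclobutenedione ring, and the benzene ring containing C16 carries a methoxy group opposite that carbon.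

B: What flanks the axis in case A?

A: Around C9-C5 of case A, C10 bears a methyl group, N8 is bare, C4 bears a methoxy group and C7 bears a methoxy group.

B: And in case B?

A: Of the four atoms beside the axis of case B, C19 bears an aryl ring, C15 bears a carbonyl oxygen, C18 bears a methoxy group and C14 bears a methoxy group.

B: Take case A over the top, then. Which way does the aryl ring turn, and which atoms pass each other?

A: The twist about C9-C5 of case A moves from about 75° through 8° in the transition state to about 70°. At the transition state C4 of case A faces N8 and C7 faces C10.

B: Before the contacts, the labels: O2 links C4 to the methyl carbon C3, O6 sits on C7, and H1 belongs to the methyl group on C10. What do those atoms reach?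

A: On the edge where C4 of case A faces N8, the closest contact at the transition state is O2···N8 at 2.46 Å. Where C7 of case A passes C10, the nearest approach is O6···H1 at 2.27 Å.

B: What does the frame around the axis do?

A: C9-C5 of case A moves from 1.49 Å through 1.51 Å at the transition state to 1.49 Å. The angle C4-C9-C5 of case A is 120° at all three points. The dihedral angle C4-C9-C5-C10 of case A measures 174° at the saddle.

B: Does anything move besides the axis?

A: C4-O2 of case A turns as well on the way.

B: All these geometries come from one calculation, and the same holds for the energies further on.

A: The potential approximates ωB97M-V/def2-TZVPD.

B: Now case B, where O12 sits on C14 and H11 sits on the ring carbon bonded to C16. How does its axis turn?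

A: At the start the angle between the two ring planes of case B is about 50°, at the saddle point 9°, at the end about 50°. At the transition state C19 of case B faces C14 and C15 faces C18. At the saddle point, where C19 of case B meets C14, H11···O12 is down to 2.71 Å.

B: And the neighbouring ring, the one on the far side of the cyclobutenedione?

A: C16-C19 of case B turns as well on the way.

B: That completes both crossings as drawn.

A: One way over the top was computed per molecule, and more may exist.

B: Now the energies, taken on one footing for the pair.

A: Barriers start from the first minimum, in gas-phase electronic energy. The profiles give a barrier of 24.0 kcal/mol for case A and a 10.0 kcal/mol barrier for case B.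

B: Each barrier comes from one starting conformer only.

A: The end of case A lies at 0.6 kcal/mol against the start, which counts as level. The end minus the start of case B comes to 0.5 kcal/mol, and the two count as level.

B: The barrier of case A is 14.0 kcal/mol higher than that of case B.

A: Recall the drawings here, with the quinoline in one and the cyclobutenedione in the other, each with its own substituents.

B: These are different molecules, so a gap in barrier need not come from the axis alone.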